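The bonds to make and break are read off `CO[B:8](OC)[CH2:3]/[CH:5]=[CH:2]/Oc1ccccc1>>CO[B:8](OC)[C@@H:2](Oc1ccccc1)[CH:5]=[CH2:3]`: B8-C2 forms and B8-C3 breaks.

The step drawn here, read from left to right, is a 1,3-borotropic shift of an allylboron compound.

What is the reactant? It is a chain of three carbons, C3, C5 and C2, with a boron atom at one end and a phenoxy group at the other. C3 is a methylene carbon bonded to B8 and to C5. C5 bears one hydrogen and is joined to C2 by a double bond. C2 bears one hydrogen and the oxygen of the phenoxy group. The double bond is drawn trans, with C3 and that oxygen on opposite sides of it.

What sits on the boron atom? B8 bears two methoxy groups besides C3, three substituents in all, and it carries no formal charge.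

Which bonds change in the chain? One bond forms and one breaks, both at B8. Two further changes lie between the carbons: C3-C5 rises to a double bond and C5-C2 drops to a single bond. The drawn structures show both of them.

What is new in the product? C2 now bears four different substituents: its hydrogen, the phenoxy oxygen, B8 and C5. It is a stereocentre, drawn as one enantiomer. C5 is the inner carbon of a terminal vinyl group, with one hydrogen, and C3 is the methylene end of that group, free of boron.

Which parts appear the same on both sides? The two methoxy groups and the phenyl ring of the phenoxy group are drawn alike in reactant and product.

Both barriers count from the reactant at its lowest located minimum, at B3LYP-D3(BJ)/def2-SVP, with geometries and harmonic frequencies of that level, as an ideal gas at 298.15 K and 1 atm; in this class one molecule passes through the saddle point. From electronic to Gibbs free energy a barrier adds three changes: zero-point energy, thermal enthalpy, and entropy times minus the temperature. A correction of +1.9 kcal/mol leads from 42.2 kcal/mol in electronic energy to 44.1 kcal/mol in free energy. The entropy term alone comes to +3.5 kcal/mol: a single molecule keeps its translation and nearly all its rotation on the way to the saddle point. In the 131 reactions counted for this class the median correction is +2.8 kcal/mol, four in five from +1.4 kcal/mol to +4.1 kcal/mol; here it lies inside that range. Among these reactions a correction of +2.8 kcal/mol brought the electronic barrier to the one in free energy, within a margin of 1.4 kcal/mol, in at least four cases in five. This reaction's own sum, 45.0 kcal/mol, misses the computed 44.1 kcal/mol by 0.9 kcal/mol: inside the margin.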